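Groups on the reacting atoms, as drawn in `[H]/N=[C:8](/CC[C:9](N)=[O:5])[C:1](C)=O>>[H]/N=[C:8]1/CC[C:9]1(N)[O:5][C:1](C)=O`: an imine and an acetyl group on C8, a primary amide at C9. The class of this step gathers steps that start from one molecule, drawn from two public data sets and recomputed alike, in each of which, as here, a carbon-carbon bond forms, a carbon-oxygen bond forms, a carbon-carbon bond breaks and a carbon-oxygen double bond becomes a single bond. For the class it counts which bonds change and which of them share an atom, nothing else in the molecule; no member has more than 10 non-hydrogen atoms. The reactant is an open chain with no ring, and C8 and C9 stand at the two ends of a tether of two methylene groups. C8 is the imine carbon, double-bonded to a nitrogen that bears one hydrogen. C1, the acetyl carbon, carries a methyl group and its own carbonyl oxygen, and it is bonded to C8. C9 carries an amino group and the double-bonded oxygen O5. So the chain holds two carbonyl groups, a ketone at C1 and an amide at C9, with C8 and the two methylene groups between their carbons. In the step, C1-C8 breaks, which takes the acetyl group off C8. C1-O5 forms, which puts that acetyl group on the amide oxygen. C9-C8 forms and ties the two ends of the tether to each other, and C9-O5 drops to a single bond. At the saddle point the reacting atoms C1, C8, C9 and O5 form a ring of four atoms. New in the product is a cyclobutane ring made of C8, C9 and the two methylene groups. In that ring C8 carries the imine and C9 carries the amino group and O5, and O5 is now the ester oxygen that links C9 to C1. Gas phase, electronic energies, barriers from the minimum at the reactant end of the path; the geometries come from B3LYP-D3(BJ)/def2-SVP. 69.7 kcal/mol at B3LYP-D3(BJ)/def2-SVP, 71.3 kcal/mol at ωB97M-V/def2-TZVP: this step's barrier moves by +1.6 kcal/mol between the two. Eight of ten of the 119 steps of its class computed alike show a move between -3.0 kcal/mol and +3.2 kcal/mol, with a median of -0.3 kcal/mol: this step lies inside that span. The class's median move is small, -0.3 kcal/mol, so it is the allowance that counts; take the barrier at B3LYP-D3(BJ)/def2-SVP of a next step computed alike and add the median of its class; the barrier at ωB97M-V/def2-TZVP should lie within 3.5 kcal/mol of that: it held in eight of ten or more of these steps. With nothing added this step's barriers at B3LYP-D3(BJ)/def2-SVP and at ωB97M-V/def2-TZVP lie 1.6 kcal/mol apart; the class's median added gives a sum of 69.4 kcal/mol, 1.9 kcal/mol away: within the allowance; on this step the median added makes the miss larger, not smaller. The 119 steps counted include this step.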